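The groups on the reacting atoms can be read straight off the drawing, `FC(F)(F)/[CH:3]=[CH:9]/[CH2:6][Si:5](F)(F)F>>FC(F)(F)[C@@H:3]([CH:9]=[CH2:6])[Si:5](F)(F)F`. In the starting molecule, an open chain, C3 bears a trifluoromethyl group and one hydrogen and is double-bonded to C9, which bears one hydrogen. The double bond is drawn with the trifluoromethyl group and C6 on opposite sides. C9 is joined by a single bond to C6, a methylene carbon, and C6 holds Si5. Si5 bears three fluorines, and C6 is its one link to carbon. Si5-C6 breaks and Si5-C3 forms in the same step, which carries the silicon with its three fluorines from one end of the three-carbon chain to the other. C9-C3 drops to a single bond, and C6-C9 rises to a double bond. In the product, C3 bears silicon beside its trifluoromethyl group and hydrogen, with a defined configuration in the drawing, and the new double bond ends in C6 as a methylene end with no silicon on it.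

For this reaction's class there is a card (a summary in numbers, counted over reactions of one class), made from 34 reactions that we computed ourselves; as drawn, each is a 1,3-silyl shift of an allylsilane; these reactions all start from an allylsilane with an (E) group at position 3 and three fluorines on silicon. Electronic energies throughout, at ωB97M-V/def2-TZVP//B3LYP-D3(BJ)/def2-SVP in the gas phase; barriers are measured from the minimum at the reactant end of the path. Eight of ten barriers of the card lie between 44.6 kcal/mol and 50.2 kcal/mol; the median is 47.0 kcal/mol. The card checks itself: one member is left out and estimated by the median of the rest, and so each in turn; the mean miss is 1.5 kcal/mol, and for 71% of the members the estimate comes within two kcal/mol. The estimate for this reaction is 47.0 kcal/mol: the median of the members beside it. The barrier that the calculation finds for this reaction is 46.4 kcal/mol. Of the card's barriers eight in ten fill a range, and this one lies inside it. Estimate and calculation lie 0.6 kcal/mol apart, the estimate too high; on the mean the card errs by 1.5 kcal/mol, so this miss is the smaller. At the saddle point, eight of ten of the card's reactions show Si5-C3 at 2.14 Å to 2.20 Å; estimate 2.18 Å, calculation 2.17 Å; eight of ten of the card's reactions show Si5-C6 at 2.15 Å to 2.23 Å; estimate 2.21 Å, calculation 2.19 Å.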